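As drawn in `CC(C)[CH:7]=[O+:8][BH-:6](C)C>>CC(C)[CH2:7][O:8][B:6](C)C`, two methyl groups and the hydrogen H6 sit on B6, while an isopropyl group and one hydrogen sit on C7; the oxygen O8 stands between these two atoms, bonded to both. The reactant is the adduct of isobutyraldehyde and dimethylborane: the aldehyde oxygen O8 is joined to boron and carries a formal positive charge, B6 carries a formal negative charge, and C7-O8 is drawn as a double bond. In this step H6 passes from boron to carbon: the H6-C7 bond forms, the B6-H6 bond breaks, and C7-O8 drops to a single bond. The product, isobutoxydimethylborane, is neutral; C7 is now a methylene carbon bearing the former H6, and B6 is a three-coordinate boron bearing two methyl groups and O8.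

Of this reaction's class 33 reactions are computed by us and summarised on a card (the numbers of one class's reactions, counted together); each is, as drawn, a hydride shift from boron to carbon in the Lewis adduct of a borane and a carbonyl compound; without exception they start from the adduct of an aldehyde whose formyl group stands on a saturated carbon or an aromatic ring, or a ketone, and borane or dimethylborane, and have their barrier counted from that adduct, not from the free reactants. Electronic energies throughout, at ωB97M-V/def2-TZVP//B3LYP-D3(BJ)/def2-SVP in the gas phase; barriers are measured from the minimum at the reactant end of the path. On the card the middle eight tenths of the barriers run from 10.3 kcal/mol to 14.2 kcal/mol, around a median of 13.2 kcal/mol. For a member left out, the estimate by the others' median lies 1.3 kcal/mol from its calculated barrier on the mean; it comes within two kcal/mol for 82% of the members. Left out in its turn, this reaction is given 13.3 kcal/mol. The calculation on this reaction itself puts the barrier at 10.1 kcal/mol. This reaction's barrier falls under the lower end of the span of eight of ten of the card's barriers. Estimate and calculation lie 3.2 kcal/mol apart, the estimate too high; on the mean the card errs by 1.3 kcal/mol, so this miss is the larger. At the saddle point, for H6-C7 the card's middle eight tenths run from 1.92 Å to 2.11 Å, the card's estimate is 1.99 Å, the calculated length 1.94 Å; for B6-H6 the card's middle eight tenths run from 1.24 Å to 1.26 Å, the card's estimate is 1.25 Å, the calculated length 1.25 Å.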